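What does it do to the barrier of a hydrogen shift from ring carbon to ring nitrogen when I swap the group on that nitrogen?

I start from the structures. The carbamoylmethyl member is `NC(=O)C[N:3]1C[CH2:9]1`. The cyclopropyl member is `C1CC1[N:3]1C[CH2:9]1`. Both are three-membered rings with one nitrogen, N3. Both carry one group on N3, and that group is the one thing that varies. N3 is a reacting atom, so the change sits directly on an atom that receives a new bond.

The step itself I write out once: `NC(=O)C[N:3]1C[CH2:9]1>>NC(=O)C[NH+:3]1C[CH-:9]1`. H9 leaves C9 and lands on N3. C9-H9 breaks. N3-H9 forms. The reacting atoms N3, H9 and C9 make a ring of three atoms at the transition state. The product as drawn has a positive formal charge on N3 and a negative one on C9.

How high is the climb, and how does it respond to the group? I need a convention before any energy: barriers are counted from the minimum at the reactant end of the path; unless something else is named they are given in electronic energy, in the gas phase, at ωB97M-V/def2-TZVP//B3LYP-D3(BJ)/def2-SVP. At this level of theory, going from the cyclopropyl member to the carbamoylmethyl member raises the barrier by 1.6 kcal/mol, from 67.6 kcal/mol to 69.2 kcal/mol.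

Now the transition states. The group stands on N3. I ask about N3-H9, then about C9-H9. How far have they come? One more convention: the bond orders are of Wiberg's kind, in the IAO basis and the charges are IAO charges, at B3LYP-D3(BJ)/def2-SVP. For the carbamoylmethyl member the calculation gives that the two forming and breaking bonds have made 63% of their change in bond order on average at the transition state of the carbamoylmethyl member. For the cyclopropyl member it gives that the two forming and breaking bonds have made 65% of their change in bond order on average at the transition state of the cyclopropyl member. Set side by side at this level, the two members are about the same in the mean share of their change in bond order that the two forming and breaking bonds have made, the charge on C9, the charge on H9 and the synchronicity, all at the transition state. On position along the path, the calculation finds that the transition state is late in both members.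

What about the atom that bears the group? The calculation puts a charge of -0.28 e on N3 at the transition state of the carbamoylmethyl member, and it puts a charge of -0.26 e on N3 at the transition state of the cyclopropyl member.

Where does the step end? At this level of theory, the reaction energy in electronic energy between the minima at the two ends of the path at ωB97M-V/def2-TZVP//B3LYP-D3(BJ)/def2-SVP in the gas phase for the carbamoylmethyl member, 55.4 kcal/mol, is higher than that for the cyclopropyl member, 53.1 kcal/mol.

Does the reaction energy go along with the barrier here?

In this pair the lower barrier at ωB97M-V/def2-TZVP goes with the lower reaction energy between the minima at the two ends of the path.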